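Notes on one saddle point and the several numbers it carries as its barrier. Start with the ring partner in the drawing: `Fc1cc(F)c[n:5]c1.[CH2:7]1[O:9][O:3]1>>Fc1cc(F)c[n+:5]([O-:9])c1.[CH2:7]=[O:3]`. N5 bears no substituent in `Fc1c[n:5]cc(F)c1`, and its two ring neighbours carry hydrogen. Each of those two carbons is bonded in turn to a carbon bearing fluorine, and those two fluorinated carbons flank the one remaining ring carbon. The other reactant, `[CH2:7]1[O:9][O:3]1`, is a three-membered ring of one methylene carbon and two oxygens. O9 is bonded to O3 and C7 and to nothing else. On the right, `[O-:9][n+:5]1cc(F)cc(F)c1` has O9 on N5, with a formal positive charge on N5 and a formal negative charge on O9, while C7 and O3 stand apart as `[CH2:7]=[O:3]`. So the N5-O9 bond forms, O9-O3 breaks, O9-C7 breaks, and O3-C7 rises to a double bond.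

As drawn, from left to right, this step is an oxidation of a pyridine at nitrogen to its N-oxide by a dioxirane.

How high is the saddle point between these two ends? Which kind of energy does that height belong to? How far does the figure move with the level of theory?

Unless something else is named, an energy here is an electronic energy at ωB97M-V/def2-TZVP on geometries from B3LYP-D3(BJ)/def2-SVP in the gas phase and a barrier is counted from the separated molecules. For this step the calculation gives a 24.6 kcal/mol barrier above the separated molecules, in electronic energy at ωB97M-V/def2-TZVP//B3LYP-D3(BJ)/def2-SVP in the gas phase.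

Now up the ladder of energy kinds. The first rung brings a 24.4 kcal/mol barrier above the separated molecules, in electronic energy with zero-point energy at ωB97M-V/def2-TZVP//B3LYP-D3(BJ)/def2-SVP in the gas phase. The next one brings a 24.4 kcal/mol barrier above the separated molecules, in enthalpy at ωB97M-V/def2-TZVP//B3LYP-D3(BJ)/def2-SVP in the gas phase. Thermal corrections then give a 34.3 kcal/mol barrier above the separated molecules, in free energy (harmonic, 1 atm) at ωB97M-V/def2-TZVP//B3LYP-D3(BJ)/def2-SVP in the gas phase. The low-mode treatment gives a 35.3 kcal/mol barrier above the separated molecules, in free energy (low modes after Grimme, 1 atm) at ωB97M-V/def2-TZVP//B3LYP-D3(BJ)/def2-SVP in the gas phase.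

The standard state is the reference concentration at which the free energy of a dissolved species is quoted, just as a reference pressure serves for a gas. On that footing, the harmonic treatment gives a 32.4 kcal/mol barrier above the separated molecules, in free energy (harmonic, 1 M) at ωB97M-V/def2-TZVP//B3LYP-D3(BJ)/def2-SVP in the gas phase. The low-mode version comes to a 33.4 kcal/mol barrier above the separated molecules, in free energy (low modes after Grimme, 1 M) at ωB97M-V/def2-TZVP//B3LYP-D3(BJ)/def2-SVP in the gas phase.

Next, the level of theory, with the geometries held. Keeping the structures of the saddle point and of the minima on both sides as B3LYP-D3(BJ)/def2-SVP gave them, the barrier in electronic energy above the separated molecules in the gas phase is 14.3 kcal/mol at B3LYP-D3(BJ)/def2-SVP, 25.6 kcal/mol at M06-2X/6-311+G(d,p), 28.0 kcal/mol at M06-2X/def2-TZVP and 24.6 kcal/mol at ωB97M-V/def2-TZVP. Counted against the geometry's own level, in electronic energy in the gas phase, the change from B3LYP-D3(BJ)/def2-SVP to M06-2X/6-311+G(d,p)//B3LYP-D3(BJ)/def2-SVP raises the barrier, counted from the separated molecules, by 11.3 kcal/mol. Likewise, in electronic energy in the gas phase, the change from B3LYP-D3(BJ)/def2-SVP to M06-2X/def2-TZVP//B3LYP-D3(BJ)/def2-SVP raises the barrier, counted from the separated molecules, by 13.7 kcal/mol.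

Last, where the step leads. The path has a reaction energy that comes to -35.2 kcal/mol between the minima at the two ends of the path, in electronic energy at B3LYP-D3(BJ)/def2-SVP in the gas phase. The step ends with a reaction energy that comes to -27.3 kcal/mol between the minima at the two ends of the path, in electronic energy at ωB97M-V/def2-TZVP//B3LYP-D3(BJ)/def2-SVP in the gas phase.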